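In `C/[CH:9]=[C:5](/[CH3:3])N` the alkene carbon C5 carries an amino group and the methyl carbon C3, which holds H3, while the other alkene carbon C9 carries a methyl group and one hydrogen. The partner `[CH2:8]=[NH:6]` is an imine whose nitrogen N6 bears one hydrogen and whose carbon C8 is a methylene end. The product `[CH2:3]=[C:5](N)[CH:9](C)[NH:6][CH3:8]` tells which bonds must change. C9-N6 forms and H3-C8 forms, while C3-H3 breaks. C3-C5 rises to a double bond, C5-C9 drops to a single bond, and C8-N6 drops to a single bond. The whole change reads `[NH:6]=[CH2:8].C/[CH:9]=[C:5](\N)[CH3:3]>>C[CH:9]([NH:6][CH3:8])[C:5](N)=[CH2:3]`. At the saddle point the reacting atoms H3, C3, C5, C9, N6 and C8 form a ring of six atoms. The saddle point and the minima on both sides of it were optimised at B3LYP-D3(BJ)/def2-SVP, and each other level enters as a single point on those geometries.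

Two questions are open for this case. By how much does the barrier differ once the dispersion term is left out, or once the energy is taken at another level? And how high is the barrier at each level? As a convention for the energies, unless something else is named, an energy here is an electronic energy at B3LYP-D3(BJ)/def2-SVP in the gas phase, and a barrier is counted from the separated molecules.

The shifts come before the barriers themselves. For the dispersion term the calculation finds that at B3LYP-D3(BJ)/def2-SVP, in electronic energy, the D3(BJ) dispersion term lowers the barrier, counted from the separated molecules, by 5.6 kcal/mol. For the remaining level, going from B3LYP-D3(BJ)/def2-SVP to ωB97M-V/def2-TZVP//B3LYP-D3(BJ)/def2-SVP, in electronic energy in the gas phase, raises the barrier, counted from the separated molecules, by 9.5 kcal/mol.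

As for the heights themselves, the barrier in electronic energy above the separated molecules in the gas phase, always with the saddle point and the minima on both sides as optimised at B3LYP-D3(BJ)/def2-SVP, comes to 29.9 kcal/mol at B3LYP-D3(BJ)/def2-SVP, 35.4 kcal/mol at B3LYP/def2-SVP and 39.4 kcal/mol at ωB97M-V/def2-TZVP.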